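Two new bonds have to be made here, and the labels on the drawing say where: `[CH:2]#[N+:1][CH2-:7].COC(OC)/[CH:8]=[CH:6]\C>>COC(OC)[C@@H:8]1[CH2:7][N:1]=[CH:2][C@@H:6]1C`. C2-C6 is one new bond: C2 is the hydrogen-bearing carbon at the triple-bonded end of the small molecule, and C6 is the alkene carbon with the methyl group. C7-C8 is the other new bond: C7 is the methylene end, attached to N1, and C8 is the alkene carbon that carries the carbon with two methoxy groups. Nothing on the drawing breaks outright, but C6-C8 drops to a single bond. N1 starts with a formal positive charge and C7 with a formal negative one, and the product carries neither charge. Going round the atoms C2, N1, C7, C8 and C6 closes a five-membered ring with a carbon-nitrogen double bond in it.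

The step drawn here, read from left to right, is a 1,3-dipolar cycloaddition of a nitrile ylide to an alkene.

A synthetic chemist handed one barrier for this step has two plain questions. How high is it? And how far does the figure depend on the level chosen? The saddle point and the minima on both sides were optimised at B3LYP-D3(BJ)/def2-SVP, and each other level is a single point on those structures. For the energies that come now, the level is B3LYP-D3(BJ)/def2-SVP in the gas phase, the energies are given in electronic energy and a barrier is counted from the separated molecules, unless something else is named.

The geometry's own level gives a barrier of 5.3 kcal/mol in electronic energy above the separated molecules at B3LYP-D3(BJ)/def2-SVP in the gas phase. A change of basis set brings a barrier of 4.2 kcal/mol in electronic energy above the separated molecules at B3LYP-D3(BJ)/6-31G(d)//B3LYP-D3(BJ)/def2-SVP in the gas phase. A second change of basis set brings a barrier of 7.4 kcal/mol in electronic energy above the separated molecules at B3LYP-D3(BJ)/def2-TZVP//B3LYP-D3(BJ)/def2-SVP in the gas phase. The final level, with a different functional as well, brings a barrier of 6.9 kcal/mol in electronic energy above the separated molecules at M06-2X/6-311+G(d,p)//B3LYP-D3(BJ)/def2-SVP in the gas phase.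

Now the other end of the step, the ring product. The geometry's own level gives a reaction energy of -70.4 kcal/mol in electronic energy between the separate, relaxed molecules of the two sides at B3LYP-D3(BJ)/def2-SVP in the gas phase. The first change of basis set brings a reaction energy of -73.5 kcal/mol in electronic energy between the separate, relaxed molecules of the two sides at B3LYP-D3(BJ)/6-31G(d)//B3LYP-D3(BJ)/def2-SVP in the gas phase. The second brings a reaction energy of -65.0 kcal/mol in electronic energy between the separate, relaxed molecules of the two sides at B3LYP-D3(BJ)/def2-TZVP//B3LYP-D3(BJ)/def2-SVP in the gas phase. The final level brings a reaction energy of -75.9 kcal/mol in electronic energy between the separate, relaxed molecules of the two sides at M06-2X/6-311+G(d,p)//B3LYP-D3(BJ)/def2-SVP in the gas phase.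

Back to the barrier, with each level now set beside the geometry's own, in the same order. For the first basis set, going from B3LYP-D3(BJ)/def2-SVP to B3LYP-D3(BJ)/6-31G(d)//B3LYP-D3(BJ)/def2-SVP, in electronic energy in the gas phase, lowers the barrier, counted from the separated molecules, by 1.1 kcal/mol. For the second, going from B3LYP-D3(BJ)/def2-SVP to B3LYP-D3(BJ)/def2-TZVP//B3LYP-D3(BJ)/def2-SVP, in electronic energy in the gas phase, raises the barrier, counted from the separated molecules, by 2.1 kcal/mol. And for the final level, going from B3LYP-D3(BJ)/def2-SVP to M06-2X/6-311+G(d,p)//B3LYP-D3(BJ)/def2-SVP, in electronic energy in the gas phase, raises the barrier, counted from the separated molecules, by 1.6 kcal/mol.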